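Let us put on the board the ring of five atoms in which the bonds change, starting from the reaction as drawn: `C[C:7](C#N)=[N+:6]=[N-:1].C[C:4](C)=[N:2]CC#N>>C[C@:7]1(C#N)[N:6]=[N:1][N:2](CC#N)[C:4]1(C)C`. Going round the ring, we pass C7, N6, N1, N2 and C4, and then we are back at C7. C7 carries a methyl group and a cyano group, and it is double-bonded to N6. N1 is the terminal nitrogen of that chain. On the other molecule, C4 carries two methyl groups and is double-bonded to N2, and N2 carries a methylene end with a cyano group on it.

As drawn, from left to right, this step is a 1,3-dipolar cycloaddition of a diazo compound to an imine.

Two bonds form, C7-C4 and N1-N2, and that closes the ring. C7-N6 drops to a single bond, and C4-N2 drops to a single bond. C7 ends up as a ring carbon that still holds its methyl and cyano groups.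

So far we have only read the drawing. Now we ask for a height. How high is the saddle point, where do we start counting, and how much does the number move when we change the level or the medium?

Before any number, we fix the setting, unless another is named: electronic energy, ωB97M-V/def2-TZVP//B3LYP-D3(BJ)/def2-SVP, the gas phase, with a barrier measured from the separated molecules. The calculation gives a barrier of 23.9 kcal/mol in electronic energy above the separated molecules at ωB97M-V/def2-TZVP//B3LYP-D3(BJ)/def2-SVP in the gas phase.

Our two molecules can also start out side by side, in a complex at the reactant end of the path. That complex is a starting point of its own. From there, the same saddle point carries a barrier of 30.7 kcal/mol in electronic energy above the complex of the two partners at ωB97M-V/def2-TZVP//B3LYP-D3(BJ)/def2-SVP in the gas phase.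

We now hold two numbers for one saddle point, and each is correct for its own zero. How far apart do the two zeros lie? Counted from the complex of the two partners the barrier in electronic energy at B3LYP-D3(BJ)/def2-SVP in the gas phase is 8.9 kcal/mol higher than counted from the separated molecules. The depth of the complex is no sharp number here: in a double-zeta basis close partners borrow each other's basis functions, and that lowers both the complex and the transition state by a few kcal/mol against the separated molecules.

Let us go back to the separated molecules as our zero and leave the geometries alone. What do other levels make of the same structures? Keeping the structures of the saddle point and of the minima on both sides as B3LYP-D3(BJ)/def2-SVP gave them, the barrier in electronic energy above the separated molecules in the gas phase is 20.1 kcal/mol at B3LYP-D3(BJ)/def2-SVP, 22.7 kcal/mol at PBE0-D3(BJ)/def2-TZVP, 27.3 kcal/mol at ωB97X-D/def2-TZVP and 23.9 kcal/mol at ωB97M-V/def2-TZVP.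

We can write two of these as shifts on the board. Going from B3LYP-D3(BJ)/def2-SVP to PBE0-D3(BJ)/def2-TZVP//B3LYP-D3(BJ)/def2-SVP, in electronic energy in the gas phase, raises the barrier, counted from the separated molecules, by 2.6 kcal/mol. Next to it we write the second one: going from B3LYP-D3(BJ)/def2-SVP to ωB97X-D/def2-TZVP//B3LYP-D3(BJ)/def2-SVP, in electronic energy in the gas phase, raises the barrier, counted from the separated molecules, by 7.2 kcal/mol.

One question from our list is still open, and we take its answers one at a time. Going from the gas phase to a conductor-like polarizable continuum model of acetonitrile at B3LYP-D3(BJ)/def2-SVP, in electronic energy, raises the barrier, counted from the separated molecules, by 1.8 kcal/mol. Then, going from the gas phase to the SMD (solvation model based on density) continuum model of acetonitrile at B3LYP-D3(BJ)/def2-SVP, in electronic energy, raises the barrier, counted from the separated molecules, by 1.2 kcal/mol. We change the solvent for the next pair. Going from the gas phase to a conductor-like polarizable continuum model of toluene at B3LYP-D3(BJ)/def2-SVP, in electronic energy, raises the barrier, counted from the separated molecules, by 1.1 kcal/mol. Then, going from the gas phase to the SMD (solvation model based on density) continuum model of toluene at B3LYP-D3(BJ)/def2-SVP, in electronic energy, raises the barrier, counted from the separated molecules, by 1.4 kcal/mol.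

Where does the step lead? We reach the closed ring of the product.

The step ends with a reaction energy of -16.0 kcal/mol in electronic energy between the minima at the two ends of the path at ωB97M-V/def2-TZVP//B3LYP-D3(BJ)/def2-SVP in the gas phase.

We also note a reaction energy of -9.9 kcal/mol in electronic energy between the minima at the two ends of the path at B3LYP-D3(BJ)/def2-SVP in the gas phase.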